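In `COc1ccccc1[C:9]1=[CH:5][C@@H:2](C)[O:3][C:1](=O)[CH2:6]1>>COc1ccccc1[C:9](/[CH:5]=[CH:2]/C)=[CH2:6].O=[C:1]=[O:3]`, a methyl group sits on C2, the carbon bonded to O3, and a carbonyl oxygen sits on C1, the carbon between O3 and the methylene carbon C6. A phenyl ring stands on C9, with a methoxy group on the ring carbon next to its point of attachment. C9, C5, C2, O3, C1 and C6 make up a six-membered ring. Two bonds break, C6-C1 and C2-O3, and the ring opens as carbon dioxide leaves. C6-C9 rises to a double bond, C5-C2 rises to a double bond, O3-C1 rises to a double bond, and C9-C5 drops to a single bond. As drawn, from left to right, this step is a retro-hetero-Diels-Alder loss of carbon dioxide from a 3,6-dihydro-2-pyranone to a diene. How high is the saddle point of this step? How far does that number differ from one level of theory to another? The saddle point and the minima on both sides were optimised at B3LYP-D3(BJ)/def2-SVP, and every other level here is a single point on those structures. Unless something else is named, an energy here is an electronic energy at B3LYP-D3(BJ)/def2-SVP in the gas phase, and a barrier is counted from the reactant at its lowest located minimum. For the step as drawn, the calculation gives a barrier in electronic energy above the reactant at its lowest located minimum at B3LYP-D3(BJ)/def2-SVP in the gas phase that comes to 32.0 kcal/mol, alongside a 5.3 kcal/mol reaction energy in electronic energy between the separate, relaxed molecules of the two sides at B3LYP-D3(BJ)/def2-SVP in the gas phase. The first single point yields a barrier in electronic energy above the reactant at its lowest located minimum at B3LYP/6-31G(d)//B3LYP-D3(BJ)/def2-SVP in the gas phase that comes to 32.0 kcal/mol, alongside a 1.9 kcal/mol reaction energy in electronic energy between the separate, relaxed molecules of the two sides at B3LYP/6-31G(d)//B3LYP-D3(BJ)/def2-SVP in the gas phase. Going from B3LYP-D3(BJ)/def2-SVP to B3LYP/6-31G(d)//B3LYP-D3(BJ)/def2-SVP, in electronic energy in the gas phase, moves the barrier, counted from the reactant at its lowest located minimum, by 0.0 kcal/mol, which counts as about the same. The next pair of single points shares one functional and differs in basis set. Its first member brings a barrier in electronic energy above the reactant at its lowest located minimum at M06-2X/6-31G(d)//B3LYP-D3(BJ)/def2-SVP in the gas phase that comes to 41.9 kcal/mol, alongside an 11.2 kcal/mol reaction energy in electronic energy between the separate, relaxed molecules of the two sides at M06-2X/6-31G(d)//B3LYP-D3(BJ)/def2-SVP in the gas phase. Going from B3LYP-D3(BJ)/def2-SVP to M06-2X/6-31G(d)//B3LYP-D3(BJ)/def2-SVP, in electronic energy in the gas phase, raises the barrier, counted from the reactant at its lowest located minimum, by 9.8 kcal/mol. Its second member brings a barrier in electronic energy above the reactant at its lowest located minimum at M06-2X/6-311+G(d,p)//B3LYP-D3(BJ)/def2-SVP in the gas phase that comes to 39.0 kcal/mol, alongside a 5.3 kcal/mol reaction energy in electronic energy between the separate, relaxed molecules of the two sides at M06-2X/6-311+G(d,p)//B3LYP-D3(BJ)/def2-SVP in the gas phase. Going from B3LYP-D3(BJ)/def2-SVP to M06-2X/6-311+G(d,p)//B3LYP-D3(BJ)/def2-SVP, in electronic energy in the gas phase, raises the barrier, counted from the reactant at its lowest located minimum, by 7.0 kcal/mol. Two single points remain, each with a functional of its own. One of them yields a barrier in electronic energy above the reactant at its lowest located minimum at PBE0-D3(BJ)/def2-TZVP//B3LYP-D3(BJ)/def2-SVP in the gas phase that comes to 34.6 kcal/mol, alongside a 6.9 kcal/mol reaction energy in electronic energy between the separate, relaxed molecules of the two sides at PBE0-D3(BJ)/def2-TZVP//B3LYP-D3(BJ)/def2-SVP in the gas phase. Going from B3LYP-D3(BJ)/def2-SVP to PBE0-D3(BJ)/def2-TZVP//B3LYP-D3(BJ)/def2-SVP, in electronic energy in the gas phase, raises the barrier, counted from the reactant at its lowest located minimum, by 2.6 kcal/mol. The other yields a barrier in electronic energy above the reactant at its lowest located minimum at ωB97X-D/def2-TZVP//B3LYP-D3(BJ)/def2-SVP in the gas phase that comes to 37.3 kcal/mol, alongside a 2.6 kcal/mol reaction energy in electronic energy between the separate, relaxed molecules of the two sides at ωB97X-D/def2-TZVP//B3LYP-D3(BJ)/def2-SVP in the gas phase. Going from B3LYP-D3(BJ)/def2-SVP to ωB97X-D/def2-TZVP//B3LYP-D3(BJ)/def2-SVP, in electronic energy in the gas phase, raises the barrier, counted from the reactant at its lowest located minimum, by 5.3 kcal/mol.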